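`[CuH:5]<-1(<-[CH:3](=[CH2:2]1)C[C@@]1(CC=C)c2ccccc2C(=O)N(C1=O)c1ccc(Cl)cc1)<-[C:1]1N(c2c(cccc2C)C)C=CN1c1c(cccc1C)C`

Our organic partner is a cyclic imide fused to a benzene ring, with a para-chlorophenyl group on its nitrogen. One imide carbonyl is bonded to the benzene ring and the other to a quaternary carbon, which carries a pair of allyl groups. One allyl group stays free, and the alkene of the other, C3-C2, sits on Cu5.

Here is the step, with the metal complex on the left and the alkyl copper product on the right: `[CuH:5]<-1(<-[CH:3](=[CH2:2]1)C[C@@]1(CC=C)c2ccccc2C(=O)N(C1=O)c1ccc(Cl)cc1)<-[C:1]1N(c2c(cccc2C)C)C=CN1c1c(cccc1C)C>>[Cu:5](<-[C:1]1N(c2c(C)cccc2C)C=CN1c1c(C)cccc1C)[C@H:3](C[C@@]1(CC=C)c2c(cccc2)C(=O)N(C1=O)c1ccc(Cl)cc1)[CH3:2]`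

Arrows mark atoms through which ligands lend electrons to the metal, and arrows from neighbouring carbons stand for one side-on hold. At the start Cu5 carries a dixylyl imidazolylidene carbene, alongside the alkene and the hydride H5. In this alkene, C2 is the terminal carbon, and C3 carries the methylene that leads to the quaternary carbon.

The change drawn is an insertion of an alkene into a copper-hydrogen bond that leaves copper on the inner carbon.

As drawn, C2-H5 forms while Cu5-H5 and Cu5-C2 break.

Geometries and energies come from the neural network potential OrbMol v2; OrbMol v2 was fitted to ωB97M-V/def2-TZVPD, and a small network taught at this level on like steps corrected both geometries and energies.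

A reader of this drawing has a few questions. Which alkene carbon takes the hydride? The direction of addition was fixed by the drawing and not found by the calculation, and the direction with Cu5 on C2 is not part of this account. Does the hydride go after the imide carbonyls or the free allyl group instead? Whether the hydride would take another group of the molecule first was not examined. Which spin state applies? The complex was treated as a singlet throughout.

Now follow H5 from the metal to C2. Cu5-H5 passes from 1.57 Å before the step to 1.62 Å at the saddle point. At the saddle point C2-H5 comes to 1.56 Å. Next, look at how the alkene sits on the metal. Cu5-C2 is 2.03 Å both before the step and at the transition state. C3-C2 passes from 1.38 Å before the step to 1.44 Å at the saddle point. The carbene stays on the metal during the step. At the saddle point Cu5-C1 is 1.90 Å.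

After the step, C2 is a methyl group and C3 is a new stereocentre, with the free allyl group still in place. No bond lengths are given for the end, as too few were checked.

Energies are gas-phase electronic energy, counted from the starting minimum.

The path passes through a saddle point 15.3 kcal/mol above the start.

The barrier belongs to a single starting conformer.

Counted from the start, the final form is 16.9 kcal/mol lower, which gives an activation barrier of 32.2 kcal/mol for the way back. The electronic energies hold no zero-point energy, while a hydrogen moves in this step.

The remaining steps of the cycle were left out.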